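Bonds to sort out in `COC(OC)[C@@H]1C[C@@H:9]2[CH:6]=[CH:4][C@H:3]1[N:7]=[N:1]2>>COC(OC)[C@@H]1C[CH:9]=[CH:6][CH:4]=[CH:3]1.[N:1]#[N:7]`: C9-N1 and N7-C3 both break, and the drawing marks no new bond between atoms that were apart. Apart from N1-N7 rising to a triple bond, the other changes stay inside the atoms left behind. C9-C6 rises to a double bond, C3-C4 rises to a double bond, and C4-C6 drops to a single bond. N1 and N7 leave joined to each other, as `N#N`. What stays behind is `COC(OC)[C@H]1C=CC=CC1`, a six-membered ring with two carbon-carbon double bonds and the dimethoxymethyl group on it.

As drawn, from left to right, this step is a retro-Diels-Alder loss of dinitrogen from the bicyclic adduct of an azine and an alkene.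

Things to pin down for this one saddle point. How high is it? What happens to that number as the kind of energy changes? Which way does each correction go, and by how much? Where does the step end up?

Convention for everything below: what follows is electronic energy at ωB97M-V/def2-TZVP on geometries from B3LYP-D3(BJ)/def2-SVP in the gas phase wherever nothing else is named, with each barrier counted from the reactant at its lowest located minimum.

The starting number for this saddle point is a barrier of 10.2 kcal/mol above the reactant at its lowest located minimum, in electronic energy at ωB97M-V/def2-TZVP//B3LYP-D3(BJ)/def2-SVP in the gas phase. Every other kind of energy gets placed against that one.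

Zero-point energy is the vibrational energy that a molecule keeps even in its lowest vibrational state. With that term in, the same saddle point has a barrier of 8.4 kcal/mol above the reactant at its lowest located minimum, in electronic energy with zero-point energy at ωB97M-V/def2-TZVP//B3LYP-D3(BJ)/def2-SVP in the gas phase. As a shift, going from electronic energy to electronic energy with zero-point energy at B3LYP-D3(BJ)/def2-SVP in the gas phase lowers the barrier, counted from the reactant at its lowest located minimum, by 1.8 kcal/mol.

Next rung is enthalpy, with a barrier of 8.6 kcal/mol above the reactant at its lowest located minimum, in enthalpy at ωB97M-V/def2-TZVP//B3LYP-D3(BJ)/def2-SVP in the gas phase. Seen as a shift again, going from electronic energy to enthalpy at B3LYP-D3(BJ)/def2-SVP in the gas phase lowers the barrier, counted from the reactant at its lowest located minimum, by 1.6 kcal/mol.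

Free energy comes in harmonic form to begin with, giving a barrier of 8.0 kcal/mol above the reactant at its lowest located minimum, in free energy (harmonic, 1 atm) at ωB97M-V/def2-TZVP//B3LYP-D3(BJ)/def2-SVP in the gas phase. Here too, going from electronic energy to free energy (harmonic, 1 atm) at B3LYP-D3(BJ)/def2-SVP in the gas phase lowers the barrier, counted from the reactant at its lowest located minimum, by 2.2 kcal/mol.

Now the low modes. Treated after Grimme, they give a barrier of 8.1 kcal/mol above the reactant at its lowest located minimum, in free energy (low modes after Grimme, 1 atm) at ωB97M-V/def2-TZVP//B3LYP-D3(BJ)/def2-SVP in the gas phase. The matching shift: going from electronic energy to free energy (low modes after Grimme, 1 atm) at B3LYP-D3(BJ)/def2-SVP in the gas phase lowers the barrier, counted from the reactant at its lowest located minimum, by 2.1 kcal/mol.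

The final knob is the standard state. The harmonic form on the molar scale has a barrier of 8.0 kcal/mol above the reactant at its lowest located minimum, in free energy (harmonic, 1 M) at ωB97M-V/def2-TZVP//B3LYP-D3(BJ)/def2-SVP in the gas phase. The form with low modes after Grimme has a barrier of 8.1 kcal/mol above the reactant at its lowest located minimum, in free energy (low modes after Grimme, 1 M) at ωB97M-V/def2-TZVP//B3LYP-D3(BJ)/def2-SVP in the gas phase.

That leaves where the step leads.

The step has a reaction energy between the minima at the two ends of the path, in electronic energy at ωB97M-V/def2-TZVP//B3LYP-D3(BJ)/def2-SVP in the gas phase that comes to -38.2 kcal/mol.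

The path also has a reaction energy between the minima at the two ends of the path, in electronic energy at B3LYP-D3(BJ)/def2-SVP in the gas phase that comes to -36.3 kcal/mol.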